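Reacting atoms and their neighbours, as drawn: `O=[N+]([O-])c1ccc([N+:4](=[CH2:6])[CH-:5]/[CH:8]=[CH:10]\[CH3:7])cc1>>O=[N+]([O-])c1ccc([N:4]([CH3:6])/[CH:5]=[CH:8]\[CH:10]=[CH2:7])cc1`. As drawn, from left to right, this step is a [1,6] shift of hydrogen from a methyl group, cis to the dipole on the far carbon of the vinyl group, to the methylene end of a vinyl azomethine ylide, giving an N-methyl-1-aminodiene. N4 is the hub of the reactant. It bears a formal positive charge and three substituents: a benzene ring with a nitro group para to N4, the methylene carbon C6 through a double bond, and C5. C5 carries a formal negative charge and one hydrogen. From C5 the chain runs to C8, then across a cis double bond to C10, and it ends at the methyl carbon C7, which holds H7 and two further hydrogens. C6 bears two hydrogens, and N4 is its one heavy-atom neighbour. The atoms between C6 and C7 are, in order along the chain, N4, C5, C8 and C10. Now the changes. The H7-C7 bond breaks and the H7-C6 bond forms. C7-C10 rises to a double bond, and C8-C5 rises to a double bond. C10-C8 drops to a single bond, and N4-C6 drops to a single bond as well. In the product N4 is a neutral amine nitrogen, C6 is a methyl carbon holding the former H7, C7 is a terminal methylene carbon, and the new diene runs from C5 on N4 out to C7, drawn cis at C8-C5. The two barriers are taken from the reactant at its lowest located minimum; one level serves throughout, B3LYP-D3(BJ)/def2-SVP in the gas phase, for geometries and harmonic frequencies too; in this class one molecule passes through the saddle point. The energy that vibrations keep at absolute zero, the zero-point energy, differs between starting point and saddle point: that difference is added to the electronic barrier. The correction of -0.9 kcal/mol carries this step's electronic barrier, 2.9 kcal/mol, to the barrier with zero-point energy, 2.0 kcal/mol. -1.6 kcal/mol is the median correction over 127 of the class's steps, and -2.1 kcal/mol to -1.2 kcal/mol holds four in five of them; the step told here lies over that range. With 1.6 kcal/mol taken off, the electronic barrier met the barrier with zero-point energy within 0.5 kcal/mol in at least four of five counted steps; the same serves for a further step of the class. On this step the rule predicts 1.3 kcal/mol, the calculation finds 2.0 kcal/mol, 0.7 kcal/mol away, outside the margin.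

How often such an estimate holds was counted on some computed cases of the class; for further cases it may hold less often.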